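In `COC(=O)n1[cH:7][cH:9][cH:4][cH:1]1.COC(=O)[CH:3]=[O:5]>>COC(=O)N1[C@H:7]2[CH:9]=[CH:4][C@@H:1]1[O:5][C@@H:3]2C(=O)OC`, two new bonds have to be made, C7-C3 and C1-O5. C7 and C1 are the ring carbons on either side of the nitrogen of `COC(=O)n1[cH:7][cH:9][cH:4][cH:1]1`, and that nitrogen carries a methoxycarbonyl group. C3 and O5 are the carbon and the oxygen of the aldehyde group of `COC(=O)[CH:3]=[O:5]`, and C3 carries a methoxycarbonyl group as well. Other bonds change in the drawing too. C3-O5 drops to a single bond. C7-C9 and C4-C1 each drop to a single bond, while C9-C4 rises to a double bond. In the drawn product the nitrogen stays bonded to C7 and C1 and bridges a ring of six atoms that runs through C7, C9, C4, C1, O5 and C3.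

As drawn, from left to right, this step is a hetero-Diels-Alder reaction of a diene with a heterodienophile.

The saddle point of this step and the minima on both sides were optimised at B3LYP-D3(BJ)/def2-SVP in the gas phase. At that saddle point the reacting atoms form a ring of six atoms, and the transition state is endo, with the carbonyl of the ester group on C3 s-trans to the reacting C3-O5 double bond. Several questions stay open. How high is the barrier at the level of the geometry? What do other levels give for it, as single points on those structures? How far does each of them stand from the geometry's own value?

What follows is electronic energy at B3LYP-D3(BJ)/def2-SVP in the gas phase, with each barrier counted from the separated molecules, wherever nothing else is named. For the step as drawn, the calculation gives a barrier of 19.0 kcal/mol in electronic energy above the separated molecules at B3LYP-D3(BJ)/def2-SVP in the gas phase. A single point with the other basis set yields a barrier of 17.2 kcal/mol in electronic energy above the separated molecules at B3LYP-D3(BJ)/6-31G(d)//B3LYP-D3(BJ)/def2-SVP in the gas phase. A single point with the other functional returns a barrier of 19.7 kcal/mol in electronic energy above the separated molecules at ωB97X-D/def2-SVP//B3LYP-D3(BJ)/def2-SVP in the gas phase.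

Now the two ends of the path, the separate reactants on one side and the bridged product on the other. What lies between them? The optimised minima give a 7.1 kcal/mol reaction energy in electronic energy between the separate, relaxed molecules of the two sides at B3LYP-D3(BJ)/def2-SVP in the gas phase. The single point with the other basis set returns a 5.2 kcal/mol reaction energy in electronic energy between the separate, relaxed molecules of the two sides at B3LYP-D3(BJ)/6-31G(d)//B3LYP-D3(BJ)/def2-SVP in the gas phase. The single point with the other functional returns a 2.8 kcal/mol reaction energy in electronic energy between the separate, relaxed molecules of the two sides at ωB97X-D/def2-SVP//B3LYP-D3(BJ)/def2-SVP in the gas phase.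

Back to the barrier, and to the distance of each single point from the geometry's own level. How large is it, and in which direction? With B3LYP-D3(BJ)/def2-SVP as the reference, B3LYP-D3(BJ)/6-31G(d)//B3LYP-D3(BJ)/def2-SVP gives a barrier, counted from the separated molecules, that is 1.8 kcal/mol lower, in electronic energy in the gas phase. With B3LYP-D3(BJ)/def2-SVP as the reference, ωB97X-D/def2-SVP//B3LYP-D3(BJ)/def2-SVP moves the barrier, counted from the separated molecules, by no more than 0.7 kcal/mol, in electronic energy in the gas phase: the two values count as about the same.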